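On the left of `F/C=C/[CH:8]=[CH:5]\[CH:1]=[CH:6]/[CH2:3]c1ccccc1>>F/C=C/[CH2:8]/[CH:5]=[CH:1]\[CH:6]=[CH:3]\c1ccccc1`, C3 is a methylene carbon that carries the phenyl ring and H3, and it is bonded to C6. At the other end of the chain, C8 is an alkene carbon that carries the fluorovinyl group. Between them run C6, C1 and C5, with double bonds drawn at C5-C8 and C6-C1 and a single bond drawn at C1-C5. Reading across the arrow, H3-C3 breaks and H3-C8 forms. C3-C6 rises to a double bond, C1-C5 rises to a double bond, C6-C1 drops to a single bond and C5-C8 drops to a single bond. The phenyl ring ends up on a double bond, and the fluorovinyl group ends up on a methylene carbon.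

The step drawn here, read from left to right, is a [1,5]-sigmatropic hydrogen shift.

From the structures alone, the forecaster reasoned that the phenyl ring should spread the partial charge or radical character building at C3. The forecaster expected the conjugated chain with its fluorovinyl end to add stabilisation at both ends, and it concluded that the barrier should lie clearly below that of the unsubstituted case. The forecaster judged that joining a diene to the phenyl ring should pay a little more than stretching a diene to a triene, so it expected the step to run downhill.

How high is the climb? Barriers are counted from the reactant at its lowest located minimum; unless something else is named they are given in electronic energy, in the gas phase, at ωB97M-V/def2-TZVP//B3LYP-D3(BJ)/def2-SVP. The calculation arrives at a barrier in electronic energy above the reactant at its lowest located minimum at ωB97M-V/def2-TZVP//B3LYP-D3(BJ)/def2-SVP in the gas phase that comes to 39.6 kcal/mol. The blind forecast of 30.0 kcal/mol for the barrier in electronic energy above the reactant at its lowest located minimum at ωB97M-V/def2-TZVP//B3LYP-D3(BJ)/def2-SVP in the gas phase lies 9.6 kcal/mol under the calculated value.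

The path has a starting point of its own too, and from that minimum the calculation has a barrier in electronic energy above the minimum at the reactant end of the path at ωB97M-V/def2-TZVP//B3LYP-D3(BJ)/def2-SVP in the gas phase that comes to 34.7 kcal/mol.

Now keep the structures and change the method. Keeping the structures of the saddle point and of the minima on both sides as B3LYP-D3(BJ)/def2-SVP gave them, the barrier in electronic energy above the reactant at its lowest located minimum in the gas phase is 36.9 kcal/mol at B3LYP-D3(BJ)/def2-SVP, 40.2 kcal/mol at B3LYP/6-31G(d), 37.5 kcal/mol at B3LYP-D3(BJ)/6-31G(d), 39.2 kcal/mol at M06-2X/6-311+G(d,p) and 39.6 kcal/mol at ωB97M-V/def2-TZVP. Three of these swaps can be read against the method that supplied the structures. In electronic energy in the gas phase, the change from B3LYP-D3(BJ)/def2-SVP to B3LYP/6-31G(d)//B3LYP-D3(BJ)/def2-SVP raises the barrier, counted from the reactant at its lowest located minimum, by 3.3 kcal/mol. For a swap of basis set alone, in electronic energy in the gas phase, the change from B3LYP-D3(BJ)/def2-SVP to B3LYP-D3(BJ)/6-31G(d)//B3LYP-D3(BJ)/def2-SVP moves the barrier, counted from the reactant at its lowest located minimum, by 0.6 kcal/mol, which counts as about the same. With functional and basis set both changed, in electronic energy in the gas phase, the change from B3LYP-D3(BJ)/def2-SVP to M06-2X/6-311+G(d,p)//B3LYP-D3(BJ)/def2-SVP raises the barrier, counted from the reactant at its lowest located minimum, by 2.3 kcal/mol.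

The step ends with a reaction energy of -2.6 kcal/mol in electronic energy between the minima at the two ends of the path at ωB97M-V/def2-TZVP//B3LYP-D3(BJ)/def2-SVP in the gas phase. The structures' own method gives a reaction energy of -2.8 kcal/mol in electronic energy between the minima at the two ends of the path at B3LYP-D3(BJ)/def2-SVP in the gas phase. The step also shows a reaction energy of 0.7 kcal/mol in electronic energy between the separate, relaxed molecules of the two sides at ωB97M-V/def2-TZVP//B3LYP-D3(BJ)/def2-SVP in the gas phase. The blind forecast of -3.0 kcal/mol for the reaction energy in electronic energy between the separate, relaxed molecules of the two sides at ωB97M-V/def2-TZVP//B3LYP-D3(BJ)/def2-SVP in the gas phase lies 3.7 kcal/mol under the calculated value.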